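`CC(=O)O/[CH:4]=[CH:5]/[CH:1]=[CH2:2].O=C[CH:6]=[CH2:3]`

Let us put the structures on the board and see what they give us. On the left we draw one diene, `[CH2:2]=[CH:1]/[CH:5]=[CH:4]/OC(C)=O`, and we walk along its four carbons as C2, C1, C5 and C4. C2 is a bare methylene end. C4 carries the acetoxy group through its oxygen. Facing it we draw a partner with two alkene carbons: C3, a methylene end, and C6, which bears the group we vary. In one member the partner is `[CH2:3]=[CH:6]C=O`, with a formyl group on C6. In the other it is `[CH2:3]=[CH:6]C(=O)OC`, with a methoxycarbonyl group on C6. The change sits directly on a reacting atom, the carbon that gains a bond to C4.

Now the bonds as drawn. C2-C3 forms and C4-C6 forms, so a six-membered ring closes. C1-C5 rises to a double bond, while C2-C1, C5-C4 and C3-C6 each drop to a single bond. For each member we take the exo transition state, with a ring of six reacting atoms and with the carbonyl group on C6 s-cis to the C3-C6 double bond.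

What should swapping the group on C6 do? The forecaster reasoned that the formyl group would be the stronger acceptor. It reasoned that a formyl carbonyl would have no alkoxy oxygen feeding electron density back and would pull down the empty orbital of the alkene further. The methoxy oxygen of the ester group should blunt that pull. The forecaster expected the formyl member to have the lower barrier, by a gap of the usual size between an aldehyde and an ester on one alkene.

The energies come in here: the level is ωB97M-V/def2-TZVP//B3LYP-D3(BJ)/def2-SVP in the gas phase and the energies are given in electronic energy, unless something else is named; a barrier is counted from the separated molecules. The blind forecast that the formyl member would have the lower barrier does not hold: the barrier in electronic energy above the separated molecules at ωB97M-V/def2-TZVP//B3LYP-D3(BJ)/def2-SVP in the gas phase for the methoxycarbonyl member, 14.3 kcal/mol, is lower than that for the formyl member, 17.0 kcal/mol. As to the margin, the blind forecast of 2.0 kcal/mol for the gap by which the formyl member would lie below the other, both barriers taken in electronic energy above the separated molecules at ωB97M-V/def2-TZVP//B3LYP-D3(BJ)/def2-SVP in the gas phase, came out 4.7 kcal/mol too large. Now the change itself, as one line on the board: the barrier in electronic energy above the separated molecules at ωB97M-V/def2-TZVP//B3LYP-D3(BJ)/def2-SVP in the gas phase of the formyl member lies 2.7 kcal/mol above that of the methoxycarbonyl member.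

We turn to the transition states, with a word on terms: by bond order is meant the Wiberg bond order in the IAO basis, at B3LYP-D3(BJ)/def2-SVP. The varied group stands on C6, and the bond at C6 is C4-C6. Its partner in the ring closure is C2-C3, out at the methylene ends. We set these two bonds beside each other in the formyl member, and C2-C3 is further along than C4-C6 at the transition state of the formyl member. We ask again for the other partner: at the transition state of the methoxycarbonyl member, C2-C3 is further along than C4-C6.

How do the two members compare bond by bond? The two members are about the same in the mean share of their change in bond order that the two forming bonds have made, the share of its change in bond order that C2-C3 has made and the share of its change in bond order that C4-C6 has made, all at the transition state. Our attention goes next to how evenly the two bonds change, and here the synchronicity at the transition state of the methoxycarbonyl member, 0.71, is larger than that at the transition state of the formyl member, 0.60. And where on the path do these saddle points sit? The transition state is early in both members.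

At the end of the step stand the two ring products, and the reaction energy in electronic energy between the separate, relaxed molecules of the two sides at ωB97M-V/def2-TZVP//B3LYP-D3(BJ)/def2-SVP in the gas phase for the formyl member, -45.6 kcal/mol, is higher than that for the methoxycarbonyl member, -47.5 kcal/mol. One look back at the barriers closes the board: the barrier in electronic energy above the separated molecules at B3LYP-D3(BJ)/def2-SVP in the gas phase for the methoxycarbonyl member, 6.2 kcal/mol, is lower than that for the formyl member, 9.0 kcal/mol.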